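Groups to start with. The reactant `C[S@@:2](=[O:9])[CH2:1][CH2:7]C=O` has S2 carrying a methyl group, O9 and the methylene carbon C1; C7 stands next to C1 and carries the aldehyde group and H7. The whole step as drawn: `C[S@@:2](=[O:9])[CH2:1][CH2:7]C=O>>C[S:2][OH:9].O=C[CH:7]=[CH2:1]`. As drawn, from left to right, this step is a sulfoxide syn elimination. One product, `C[S:2][OH:9]`, is methanesulfenic acid, with the former H7 now on O9. The other, `O=C[CH:7]=[CH2:1]`, is propenal, with the aldehyde group on C7 and C1 as the methylene end of the new carbon-carbon double bond. New on the product side is H7-O9. Gone are H7-C7 and C1-S2. C7-C1 rises to a double bond. The sulfur-oxygen bond is drawn double in the reactant and single in the acid. S2 is drawn as a stereocentre in the reactant, and the acid's sulfur bears no such mark.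

Energies, geometries and harmonic frequencies alike come from B3LYP-D3(BJ)/def2-SVP, gas phase; the class is one in which one molecule becomes two; both reaction energies are differences between the separate, relaxed molecules of the two sides, product side less reactant side. A correction of -2.5 kcal/mol leads from this step's reaction energy of 11.4 kcal/mol in electronic energy to 8.9 kcal/mol with zero-point energy. Splitting one molecule into two turns some vibrations into free motion; each vibration holds zero-point energy even at absolute zero, and the product side carries less of that energy. Leaving the class aside and counting all 8,144 computed steps in which one molecule becomes two, none larger than 24 non-hydrogen atoms, the median of the corrections is -3.8 kcal/mol and four in five fall between -5.0 kcal/mol and -2.4 kcal/mol; for a step whose class is not counted, that gives: electronic reaction energy less 3.8 kcal/mol, margin 1.4 kcal/mol. In this one class 93 steps are counted: median correction -2.9 kcal/mol, four fifths of them between -3.2 kcal/mol and -2.5 kcal/mol; this step's own correction lies at the upper end of that range. The finer rule puts the reaction energy with zero-point energy of a further step of the class at its electronic reaction energy less 2.9 kcal/mol, margin 0.4 kcal/mol, that range's farthest reach from its median; such a margin covers the correction alone and says nothing of how accurate either reaction energy is. For this step the coarser estimate is 7.6 kcal/mol, the computed value 8.9 kcal/mol: 1.3 kcal/mol away, inside the coarser rule's margin of 1.4 kcal/mol. Worked with the class's median, 11.4 kcal/mol less 2.9 kcal/mol comes to 8.5 kcal/mol, 0.4 kcal/mol from the computed 8.9 kcal/mol, inside the class's margin of 0.4 kcal/mol; here the class's rule comes nearer.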